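The bonds to make and to break, by their atom labels, stand in the reaction as drawn: `Fc1c(F)c(F)c([C:6]([CH:2]=[C:1]=[O:3])=[O:4])c(F)c1F.C1C[C:7](=[O:9])C1>>Fc1c(F)c(F)c([C:6]2=[CH:2][C:1](=[O:3])[O:9][C:7]3(CCC3)[O:4]2)c(F)c1F`. As drawn, from left to right, this step is a [4+2] cycloaddition of an alpha-oxoketene with a carbonyl compound to a 1,3-dioxin-4-one. Two bonds have to be made, O4-C7 and C1-O9, and the drawing shows none cut apart: the other changes are changes of bond order along the atoms that stay joined.

In the ketene, C6 bears a pentafluorophenyl ring, with one fluorine on each of the five remaining ring carbons, and O4 as a ketone oxygen. C6 is also bonded to C2, which carries one hydrogen. C2 is double-bonded to C1, and C1 is double-bonded to O3. The other molecule is cyclobutanone, with no substituent on its four-membered ring: C7 is the carbonyl carbon, it carries O9, and its two neighbours in the ring are methylene groups.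

The chain O4, C6, C2, C1 supplies four atoms to the new ring, and the carbonyl pair C7 and O9 supplies two. O4 bonds to C7, and O9 bonds to C1. C7-O9 drops to a single bond, O4-C6 drops to a single bond, and C2-C1 drops to a single bond. C6-C2 rises to a double bond.

New in the product is a six-membered ring of C6, C2, C1, O9, C7 and O4. C7 now bears two ring oxygens and is the spiro atom shared with the cyclobutane ring. C1 bears O3 and O9, and C6 bears O4 and the fluorinated ring.

Both barriers are electronic energies in the gas phase, counted from the complex of the two partners, on geometries from B3LYP-D3(BJ)/def2-SVP. Counted from the separated molecules this step's barrier at B3LYP-D3(BJ)/def2-SVP is negative, -3.6 kcal/mol: the two first bind to a complex 10.5 kcal/mol below them, and the saddle point still lies below where they started; so the barriers here count from that complex. The depth of the complex is no sharp number here: in a double-zeta basis close partners borrow each other's basis functions, and that lowers both the complex and the transition state by a few kcal/mol against the separated molecules. This step's barrier reads 6.9 kcal/mol at B3LYP-D3(BJ)/def2-SVP and 7.8 kcal/mol at B3LYP-D3(BJ)/def2-TZVP, a move by +0.9 kcal/mol. Of its class 248 steps are computed alike: for them that move has a median of +1.7 kcal/mol, and eight of ten lie between +0.8 kcal/mol and +2.4 kcal/mol: this step lies inside that span. In eight of ten or more of these steps the class's median, added to the barrier at B3LYP-D3(BJ)/def2-SVP, gave the barrier at B3LYP-D3(BJ)/def2-TZVP to within 0.9 kcal/mol: on a next step of the class computed alike allow for that much. For this step the sum is 8.6 kcal/mol and the barrier at B3LYP-D3(BJ)/def2-TZVP 7.8 kcal/mol: 0.8 kcal/mol apart, within the allowance; taken as it is, the barrier at B3LYP-D3(BJ)/def2-SVP misses that at B3LYP-D3(BJ)/def2-TZVP by 0.9 kcal/mol; this step is one of the 248 steps counted.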